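Which bonds have to be made and broken in `c1ccc([C:7]2=[N:3][C@H:1](c3ccoc3)[CH2:2]2)cc1>>c1ccc([C:7](/[N:3]=[CH:1]/c2ccoc2)=[CH2:2])cc1`? Start with the one that is lost: C2-C1 breaks. It is the single bond between the methylene carbon C2 and the ring carbon C1. Does any pair of atoms that stands apart in the reactant become bonded? None does, so the rest of the change lies in bond orders. C2-C7 rises to a double bond. N3-C1 rises to a double bond. C7-N3 drops to a single bond.

Now read the reactant atom by atom. It holds a four-membered ring of C1, C2, C7 and N3. C7 carries the phenyl ring and is doubly bonded to N3. N3 is singly bonded to C1, C1 to C2, and C2 to C7, which closes the ring. C1 carries the furan ring and one hydrogen, and as drawn it is a stereocentre.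

What do you get when you cut the ring at C2-C1? You get an open chain running C2, C7, N3, C1, with its double bonds alternating. C2 is now a methylene end, the phenyl ring stays on C7, the nitrogen sits inside the chain, and C1 forms the other end with the furan ring and its hydrogen. C1 now has three neighbours, so the stereocentre is gone.

Check the bookkeeping for yourself. Count the electron pairs shared among these four atoms: you find five in the reactant and five in the product. C2 has two hydrogens on both sides and C1 has one, so no hydrogen changes its atom. The phenyl and furan rings are drawn the same on both sides. Reactant and product are isomers, joined by one saddle point. How high is it?

Energies are electronic, at B3LYP-D3(BJ)/def2-SVP; the barrier is counted from the minimum at the reactant end of the path; each number in a solvent rests on single points at the gas-phase geometries and is set against the gas phase; 0.5 kcal/mol or less counts as about the same. For this ring opening the calculation finds a barrier of 27.1 kcal/mol in the gas phase. Acetonitrile raises the barrier by 0.3 kcal/mol in the conductor-like model and raises it by 1.1 kcal/mol in SMD: the first counts as about the same as in the gas phase. Toluene raises the barrier by 0.2 kcal/mol in the conductor-like model and raises it by 0.8 kcal/mol in SMD: the first counts as about the same as in the gas phase. Acetonitrile and toluene leave the barrier about where the other does, 0.1 kcal/mol apart, both in the conductor-like model. By charge is meant the IAO charge. The labelled atoms are C1, the ring carbon bearing the furan ring, C2, the methylene carbon, C7, the carbon bearing the phenyl ring, and N3, the ring nitrogen; at them C2-C1 breaks, C2-C7 and N3-C1 each rise to a double bond, and C7-N3 drops to a single bond. Signs aside, the labelled atoms bear about as much charge at the transition state as at the reactant end of the path. In every 100 steps computed alike whose labelled atoms bear about as much charge, signs aside, at the transition state, acetonitrile in the conductor-like model lowers the barrier in 46, raises it in 18 and leaves it about the same in 36: this step belongs to the 36 with about the same barrier; in SMD acetonitrile raises this step's barrier.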